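In `CN(C)c1ccc([C@@H:3]2[CH:5]=[CH:4][CH2:9]2)cc1>>CN(C)c1ccc(/[CH:3]=[CH:5]/[CH:4]=[CH2:9])cc1`, the bond to be broken is C3-C9, and the double bonds to be made are C3-C5 and C4-C9. The step drawn here, read from left to right, is an electrocyclic ring opening of a cyclobutene. The reactant is built on a four-membered carbon ring, closed by the atoms C3, C5, C4 and C9 in that sequence around the ring. The ring holds one double bond, C5-C4, and each of these two alkene carbons carries one hydrogen. C9 is a methylene carbon, bonded within the ring to C4 and C3. C3 is the one substituted ring atom and the one stereocentre of the molecule: besides C5 and C9, it bears one hydrogen and an aryl group. That aryl group is a benzene ring attached to C3 through one ring carbon, and it carries a dimethylamino group at the para position. The aryl group and its dimethylamino group stand outside the list of changing bonds, and reactant and product are isomers, with the same atoms on both sides. Only the four ring carbons take part in the bond changes. As C3-C9 breaks, the four-membered ring is lost, and C5-C4 drops to a single bond. The product is an open-chain conjugated diene. Its new double bonds lie at the two ends of the chain of four carbons: C3-C5, drawn trans, with C3 now a trigonal carbon bearing the aryl group and one hydrogen, and C4-C9, with C9 now a terminal methylene end. Geometries from B3LYP-D3(BJ)/def2-SVP; on them electronic energies in the gas phase, barriers from the reactant at its lowest located minimum. This step's barrier reads 28.8 kcal/mol at M06-2X/def2-TZVP and 29.8 kcal/mol at ωB97M-V/def2-TZVP, a move by +1.0 kcal/mol. Of its class 208 steps are computed alike: for them that move has a median of +0.3 kcal/mol, and eight of ten lie between 0.0 kcal/mol and +0.9 kcal/mol: this step lies over the upper end of that span. A small median move, +0.3 kcal/mol: on a next step of this class computed alike allow for 0.6 kcal/mol around the barrier at M06-2X/def2-TZVP with the median added: so near the sum came to the barrier at ωB97M-V/def2-TZVP in eight of ten or more of these steps. On this step itself 28.8 kcal/mol with the median added gives 29.1 kcal/mol, 0.7 kcal/mol from the 29.8 kcal/mol at ωB97M-V/def2-TZVP: outside that allowance.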